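The reacting carbons of the alkyne `C[Si](C)(C)OC[C:3]#[CH:1]` are C1, the end carbon with its one hydrogen, and C3, the inner carbon, which bears a methylene group leading through oxygen to a trimethylsilyl group. The partner `C[S:8][OH:6]` is a sulfenic acid, with a methyl group on S8 and H6 on O6. The step as drawn is `C[Si](C)(C)OC[C:3]#[CH:1].C[S:8][OH:6]>>C[Si](C)(C)OC[C:3](=[CH2:1])[S@@:8](C)=[O:6]`. As drawn, from left to right, this step is a syn addition of a sulfenic acid to an alkyne over five centres, giving the vinyl sulfoxide. The product `C[Si](C)(C)OC[C:3](=[CH2:1])[S@@:8](C)=[O:6]` is a single molecule that holds every atom of both reactants. Two bonds are new: C1-H6 forms at the end carbon, and C3-S8 forms at the inner carbon. One bond is gone: O6-H6 breaks, which takes H6 from oxygen to carbon. C1-C3, drawn triple in the alkyne, is drawn double in the product, and C1 is now a methylene end carrying two hydrogens, the former H6 among them. C3 carries sulfur on the side where the alkyne had no substituent. The link between sulfur and oxygen is drawn single in the acid and double in the product. Sulfur in the product bears the methyl group and C3 as its two carbons, and the drawing gives this centre one definite handedness. Energies, geometries and harmonic frequencies alike come from B3LYP-D3(BJ)/def2-SVP, gas phase; in this class two molecules become one; both reaction energies are taken between the separate, relaxed molecules of the two sides, the reactant side's energy being taken off the product side's; each species counts as an ideal gas at 1 atm, 298.15 K. This step's reaction energy is -30.1 kcal/mol in electronic energy and -13.4 kcal/mol in free energy: a correction of +16.7 kcal/mol. +14.5 kcal/mol is the entropy term by itself: two freely moving molecules have become one, which trades translation and rotation for vibration; the remaining +2.2 kcal/mol of the correction comes from zero-point energy and thermal enthalpy. For the 22,021 computed steps of whatever class in which two molecules become one, the largest with 28 non-hydrogen atoms, the correction has a median of +18.1 kcal/mol, and four in five lie between +16.1 kcal/mol and +19.7 kcal/mol; for a step whose class is not counted, that gives: electronic reaction energy plus 18.1 kcal/mol, margin 2.0 kcal/mol. That margin comes from the classes counted, most of them cycloadditions, and does not hold for every class: many steps that join two molecules add only about 15 kcal/mol. Counting this class alone, 289 steps give a median correction of +15.2 kcal/mol, four in five between +14.0 kcal/mol and +16.5 kcal/mol; this step's own correction lies over that range. On a further step of the class the estimate of the reaction energy in free energy is its electronic reaction energy plus 15.2 kcal/mol, give or take 1.3 kcal/mol, as far as that range reaches from the median; a margin here is on the correction alone, not on the reaction energy's own accuracy. Here the rule by the count of molecules yields -12.0 kcal/mol and the calculation -13.4 kcal/mol: a gap of 1.4 kcal/mol, inside that rule's margin of 2.0 kcal/mol. The class's rule yields -30.1 kcal/mol plus 15.2 kcal/mol, that is -14.9 kcal/mol, and leaves 1.5 kcal/mol to the computed -13.4 kcal/mol: outside the class's margin of 1.3 kcal/mol; on this step the rule by the count of molecules is the closer of the two.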